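I begin at the reactant end, with the drawn structures and nothing else. The reaction as drawn is `COC(=O)[C:2]#[N+:6][S-:9].CS[CH:3]=[CH2:5]>>COC(=O)[C:2]1=[N:6][S:9][C@H:3](SC)[CH2:5]1`. I take the reactants one at a time. One reactant is `COC(=O)[C:2]#[N+:6][S-:9]`. C2 carries the ester group and is triple-bonded to N6. N6 has a formal positive charge. S9 is bonded to N6 and has a formal negative charge. So the chain runs C2, N6, S9, with carbon at one end and sulfur at the other. The other reactant is `CS[CH:3]=[CH2:5]`. C3 and C5 share a double bond. C3 carries one hydrogen and the methylthio group. C5 is the methylene end, with two hydrogens.

Now the product, `COC(=O)[C:2]1=[N:6][S:9][C@H:3](SC)[CH2:5]1`. I read its ring atom by atom: C2, N6, S9, C3, C5, and back to C2. The ring has five members. The product has no formal charges. C2-C5 is a new bond. S9-C3 is a new bond. That makes two bonds that form. C5-C3 drops to a single bond. C2-N6 is drawn triple on the left and double on the right. C3 now carries S9, the methylthio group, C5 and one hydrogen. The ester group stays on C2, and no bond inside it changes as drawn. The step drawn here, read from left to right, is a 1,3-dipolar cycloaddition of a nitrile sulfide to an alkene.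

Now I need numbers, and numbers need a convention. For the energies, barriers are counted from the complex of the two partners; unless something else is named they are given in electronic energy, in the gas phase, at B3LYP-D3(BJ)/def2-SVP. For the bonds, by bond order is meant the Wiberg bond order in the IAO basis, by charge the IAO charge.

I look at C2 and C5, then at S9 and C3. At 2% of the stretch of the path in which the bonds change the electronic energy at B3LYP-D3(BJ)/def2-SVP in the gas phase is 5.1 kcal/mol above the complex of the two partners, with C2-C5 at 2.63 Å (bond order 0.07), S9-C3 at 3.35 Å (0.04).

Where does the transition state lie? The transition state comes at 24% of the stretch of the path in which the bonds change. Judged by how far the bond changes have come, the transition state is early.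

How high is the climb to it? The computed climb comes out as a barrier of 7.7 kcal/mol in electronic energy above the complex of the two partners at B3LYP-D3(BJ)/def2-SVP in the gas phase. Beside it the calculation places a barrier of 11.4 kcal/mol in electronic energy above the complex of the two partners at ωB97M-V/def2-TZVP//B3LYP-D3(BJ)/def2-SVP in the gas phase.

Now the two new bonds, C2-C5 and S9-C3. Do they change together or one after the other? Along the path S9-C3 lags behind C2-C5. In numbers, C2-C5 reaches half of its change at 35% of the stretch of the path in which the bonds change, and S9-C3 reaches half of its change at 56% of that stretch. Along the path the bonds change in one stage.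

I go on along the path and read C2-C5 and S9-C3 again. At 76% of the stretch of the path in which the bonds change the electronic energy at B3LYP-D3(BJ)/def2-SVP in the gas phase is 18.4 kcal/mol below the complex of the two partners, with C2-C5 at 1.55 Å (bond order 0.94), S9-C3 at 2.49 Å (0.64). The point at 76% of that stretch is not the path's end: its energy stands 20.4 kcal/mol above the minimum at the product end of the path. The calculation finds a reaction energy of -38.8 kcal/mol in electronic energy between the minima at the two ends of the path at B3LYP-D3(BJ)/def2-SVP in the gas phase. B3LYP-D3(BJ)/def2-SVP puts this step's reaction energy too high: on the same geometries ωB97M-V/def2-TZVP gives -49.9 kcal/mol.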